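`CC(C)/[CH:5]=[S+:4]/[O-:6].FC(F)(F)[C:8]#[CH:7]`

Start with what is on the page. Both reactions use the same alkyne, `[CH:7]#[C:8]C(F)(F)F`, with a trifluoromethyl group on C8 and a hydrogen on C7. The other partner has C5, S4 and O6 in a row, and the two versions differ only in the group on C5. In `CC(C)/[CH:5]=[S+:4]/[O-:6]` that group is isopropyl, and in `[O-:6]/[S+:4]=[CH:5]/c1ccccc1F` it is a 2-fluorophenyl ring. This one change sits directly on C5, an atom that takes a new bond. C5-C7 forms and O6-C8 forms, and S4 stays between C5 and O6.

From the structures one would expect the trifluoromethyl group to pull electron density out of the triple bond. The forecaster reasoned that a group on C5 should lower the barrier if it could take up the positive character left on C5 as C5-C7 forms. The forecaster judged a fluorinated phenyl ring a better carrier of that charge than a branched alkyl group. The ring's conjugation in the reactant would be partly given up as C5 loses planarity, and that loss was expected to cancel part of the benefit. The forecaster expected the 2-fluorophenyl member to have the lower barrier, and it expected the partial cancelling to trim the gap between the two members.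

Now for the barriers: unless something else is named, an energy here is an electronic energy at ωB97M-V/def2-TZVP on geometries from B3LYP-D3(BJ)/def2-SVP in the gas phase, and a barrier is counted from the separated molecules. The blind forecast that the 2-fluorophenyl member would have the lower barrier holds: the barrier in electronic energy above the separated molecules at ωB97M-V/def2-TZVP//B3LYP-D3(BJ)/def2-SVP in the gas phase for the 2-fluorophenyl member, 17.8 kcal/mol, is lower than that for the isopropyl member, 19.2 kcal/mol. On the size of the gap, the blind forecast of 1.5 kcal/mol for the gap by which the 2-fluorophenyl member would lie below the other, both barriers taken in electronic energy above the separated molecules at ωB97M-V/def2-TZVP//B3LYP-D3(BJ)/def2-SVP in the gas phase, came out 0.1 kcal/mol too large, which counts as a hit. With the 2-fluorophenyl ring on C5 in place of the isopropyl group, the barrier in electronic energy above the separated molecules at ωB97M-V/def2-TZVP//B3LYP-D3(BJ)/def2-SVP in the gas phase of the 2-fluorophenyl member lies 1.4 kcal/mol below that of the isopropyl member.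

Next come the two transition states, each with the reacting atoms in a ring of five. The bond to ask about is C5-C7, at the atom that carries the change. The isopropyl member shows 2.23 Å for C5-C7 and 2.15 Å for O6-C8 at the transition state of the isopropyl member, and the 2-fluorophenyl member shows 2.25 Å for C5-C7 and 2.09 Å for O6-C8 at the transition state of the 2-fluorophenyl member. Bond orders are Wiberg bond orders in the IAO basis, at B3LYP-D3(BJ)/def2-SVP. The two members are about the same in the C5-C7 distance, the share of its change in bond order that C5-C7 has made and the share of its change in bond order that O6-C8 has made, all at the transition state.

The next bond to ask about is O6-C8, between the oxygen and the carbon that bears the trifluoromethyl group. On this distance, O6-C8 at the transition state of the 2-fluorophenyl member, 2.09 Å, is shorter than that bond at the transition state of the isopropyl member, 2.15 Å. Along the path, the transition state is early in both members.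

The step ends in `CC(C)[C@@H:5]1[CH:7]=[C:8](C(F)(F)F)[O:6][S:4]1` for one member and `Fc1ccccc1[C@H:5]1[CH:7]=[C:8](C(F)(F)F)[O:6][S:4]1` for the other, each holding C5, S4, O6, C8 and C7 in one ring. At that end of the step, the reaction energy in electronic energy between the separate, relaxed molecules of the two sides at ωB97M-V/def2-TZVP//B3LYP-D3(BJ)/def2-SVP in the gas phase for the isopropyl member, -57.6 kcal/mol, is lower than that for the 2-fluorophenyl member, -55.5 kcal/mol. Finally, the barrier in electronic energy above the separated molecules at B3LYP-D3(BJ)/def2-SVP in the gas phase for the isopropyl member, 9.2 kcal/mol, and that for the 2-fluorophenyl member, 8.8 kcal/mol, are about the same.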